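The forecaster could see the drawn structures, the list of bonds that change, and the method to be used; it could see none of the computed numbers. The starting material is `CN[C@@H](N)NC#N`, labelled `C[NH:6][C@@H:7](N)[NH:3][C:5]#N`. One carbon, C7, carries three nitrogens: the methylamino nitrogen N6, a free amino group, and N3, which in turn bears the cyano carbon C5. The products are `[H]/[N:3]=[CH:7]/N` and `C[NH:6][C:5]#N`. To get there, N6-C5 forms, N3-C5 breaks and C7-N6 breaks, and the drawn product has a double bond between C7 and N3. No hydrogen moves. The reacting atoms N6, C7, N3 and C5 close a ring of four atoms at the transition state.

From the structures alone, the forecaster reasoned that such a tight exchange among heavy atoms should be costly, since the linear cyano carbon would have to bend. It thought that the amino group and the nitrogen lone pairs would support positive character on C7 as N6 departs. It also thought that the cyano group would make C5 ready to accept N6, so the barrier should come out below that of an exchange with no such push and pull. The forecaster judged the overall energy change to be close to zero, so it expected a central transition state. Both partial bonds to C5 were expected to be stretched to like lengths, and the breaking one was guessed to be slightly the shorter.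

Now to the optimised saddle point, starting with the geometry. The new bond appears with N6-C5 measuring 1.51 Å at the transition state, on its way to N6-C5 measuring 1.33 Å at the product end of the path. On this distance, the blind forecast of 1.95 Å for N6-C5 at the transition state is 0.44 Å longer than the calculated value. The bond that lets the cyano carbon go starts with N3-C5 measuring 1.33 Å at the reactant end of the path, and the saddle point has N3-C5 measuring 1.59 Å at the transition state. The forecast of 1.85 Å for N3-C5 is 0.26 Å longer than the calculated value. The guess that the breaking bond to C5 would be slightly shorter than the forming one does not hold: it is the longer. The third bond of the ring, from C7 to the methylamino nitrogen, goes from C7-N6 measuring 1.44 Å at the reactant end of the path to C7-N6 measuring 2.01 Å at the transition state.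

How far has each bond come in terms of bonding? A word on definitions: the charges are IAO charges and the bond orders are of Wiberg's kind, in the IAO basis, at B3LYP-D3(BJ)/def2-SVP. By that count, N6-C5 has made 67% of its change in bond order at the transition state, while N3-C5 has made 41% of its change in bond order. For the bond at C7, C7-N6 has made 60% of its change in bond order. Across the set, the three forming and breaking bonds have made 56% of their change in bond order on average. Regarding the place of the saddle point on the path, the blind forecast that the transition state would be central holds: the saddle point is central.

The motion over the top belongs to a single imaginary frequency of 448i cm-1, and C7-N6 makes up 67% of the stretching of the three forming and breaking bonds in the imaginary mode.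

That leaves the energies, and the convention comes with them: what follows is electronic energy at ωB97M-V/def2-TZVP on geometries from B3LYP-D3(BJ)/def2-SVP in the gas phase wherever nothing else is named, with each barrier counted from the minimum at the reactant end of the path. Between the two ends, the calculation finds a reaction energy of 4.9 kcal/mol in electronic energy between the minima at the two ends of the path at ωB97M-V/def2-TZVP//B3LYP-D3(BJ)/def2-SVP in the gas phase. At this level, the reaction is more uphill than the forecaster's guess of an energy change close to zero. The climb itself comes out as a barrier of 62.0 kcal/mol in electronic energy above the minimum at the reactant end of the path at ωB97M-V/def2-TZVP//B3LYP-D3(BJ)/def2-SVP in the gas phase. Here the blind forecast of 42.0 kcal/mol for the barrier in electronic energy above the minimum at the reactant end of the path at ωB97M-V/def2-TZVP//B3LYP-D3(BJ)/def2-SVP in the gas phase lies 20.0 kcal/mol under the calculated value.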